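Note to self, the groups at the reacting atoms in `Fc1ccc([C:6](=[CH2:3])[N-:4][N+:2]#[C:9]c2ccccc2)cc1>>Fc1ccc([C:6]2=[N:4][N:2]=[C:9](c3ccccc3)[CH2:3]2)cc1`: C9 carries a plain phenyl ring, C6 carries a para-fluorophenyl ring, and C3 is a bare methylene end with its two hydrogens and nothing else. As drawn, from left to right, this step is a 1,5-electrocyclisation of an N-vinyl nitrile imine.

Going along the reactant chain: C3 is double-bonded to C6, and C6 is single-bonded to N4. N4 bears the formal negative charge and is single-bonded to N2. N2 bears the formal positive charge and is triple-bonded to C9. That makes an open chain of five heavy atoms, C3, C6, N4, N2, C9, with carbon at both ends and the two opposite charges on neighbouring nitrogens, so the molecule is neutral overall. The para-fluorophenyl ring hangs off the interior carbon C6, and the phenyl ring hangs off the terminal carbon C9.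

One bond forms: C9-C3, which joins the two ends of the chain. Nothing breaks and no hydrogen moves. The remaining changes are reorderings inside the chain. N4-C6 rises to a double bond. C6-C3 drops to a single bond. C9-N2 goes from triple to double as drawn. The nitrogen-nitrogen link is drawn single on both sides.

What is new in the product `Fc1ccc([C:6]2=[N:4][N:2]=[C:9](c3ccccc3)[CH2:3]2)cc1` is a five-membered ring with no formal charges: C3 is now a ring methylene bonded to both C6 and C9, while C6 and C9 each hold their aryl ring and a double bond to nitrogen.

Both barriers count from the reactant at its lowest located minimum, at B3LYP-D3(BJ)/def2-SVP in the gas phase, with geometries and harmonic frequencies of that level; in this class one molecule passes through the saddle point. Zero-point energy is what a molecule's vibrations keep at absolute zero; a barrier takes in its change from starting point to saddle point. In electronic energy 15.8 kcal/mol, with zero-point energy 15.2 kcal/mol: this reaction's correction comes to -0.6 kcal/mol. 99 reactions counted for the class: a median correction of -0.7 kcal/mol, four in five between -0.8 kcal/mol and -0.5 kcal/mol. Among these reactions a correction of -0.7 kcal/mol brought the electronic barrier to the one with zero-point energy, within a margin of 0.2 kcal/mol, in at least four cases in five. Here: 15.8 kcal/mol less 0.7 kcal/mol leaves 15.1 kcal/mol, against 15.2 kcal/mol computed: 0.1 kcal/mol apart, inside the margin.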